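`[H]/N=[CH:3]\C.[H]/N=[C:2](/C)[N:6](N)N`

Methyl groups sit on both reacting carbons, C2 and C3, and each of these carbons also carries a doubly bonded nitrogen, in the step `[H]/N=[CH:3]\C.[H]/N=[C:2](/C)[N:6](N)N>>[H]/N=[C:2](C)\[C:3](C)=N\[H].N[NH:6]N`. A carbon-carbon bond forms, a hydrogen-nitrogen bond forms, a carbon-hydrogen bond breaks and a carbon-nitrogen bond breaks: this pattern the step shares with the other members of its class, steps that start from two molecules, all from a public data set, all recomputed at one level. For the class it counts which bonds change and which of them share an atom, nothing else in the molecules; no member has more than 10 non-hydrogen atoms.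

What are the two molecules? `[H]/N=[CH:3]\C` is an imine: C3 carries a methyl group, the hydrogen H3 and a double bond to a nitrogen that bears one hydrogen. `[H]/N=[C:2](/C)[N:6](N)N` is an imine as well, with a methyl group and such a nitrogen on C2. Its third substituent is N6, and N6 carries two amino groups.

Which bonds change, and between which atoms? C3-H3 breaks and the new bond N6-H3 forms, which gives H3 a nitrogen as its partner. N6-C2 breaks and the new bond C2-C3 forms between the two imine carbons. At the saddle point C2, C3, N6 and H3 form a ring of four atoms.

What is new in the products? In `[H]/N=[C:2](C)\[C:3](C)=N\[H]` the new bond C2-C3 joins the two imine carbons, and each of them now bears a methyl group, a doubly bonded nitrogen and the other carbon. In `N[NH:6]N`, a chain of three nitrogens, the central atom N6 now bears the former H3 in place of C2.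

In this class two molecules meet at the saddle point; level, geometries and harmonic frequencies: B3LYP-D3(BJ)/def2-SVP, gas phase; both barriers count from the separated molecules. Vibrations keep half a quantum each even at absolute zero: the zero-point energy; its change on the way to the saddle point goes into the barrier. This step's barrier goes from 65.8 kcal/mol in electronic energy to 65.4 kcal/mol with zero-point energy: by -0.4 kcal/mol. Over 130 counted steps of the class: a median correction of -1.6 kcal/mol, -2.6 kcal/mol to -0.4 kcal/mol for four in five; this step's correction lies at the upper end of that range. With only the electronic barrier of a further step in hand: take off 1.6 kcal/mol, keep 1.2 kcal/mol as margin; at least four of five counted steps lay inside. What the median correction gives here, 64.2 kcal/mol, misses the computed 65.4 kcal/mol by 1.2 kcal/mol: inside the margin.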